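Two bonds have to be made and one broken in `CC(C)(C(F)(F)F)[C:2]#[CH:5].C[S:9][OH:4]>>CC(C)(C(F)(F)F)/[CH:2]=[CH:5]/[S@:9](C)=[O:4]`: C2-H4 and C5-S9 form, and O4-H4 breaks. The step drawn here, read from left to right, is a syn addition of a sulfenic acid to an alkyne over five centres, giving the vinyl sulfoxide.

The alkyne `[CH:5]#[C:2]C(C)(C)C(F)(F)F` is terminal: C5 carries a hydrogen, and C2 is joined to a quaternary carbon that holds two methyl groups and a trifluoromethyl group. In the sulfenic acid `C[S:9][OH:4]`, S9 carries a methyl group and O4, and O4 carries H4. Reading the labels across the arrow, H4 leaves O4 for C2, and S9 goes to C5, the terminal carbon. S9 keeps O4 and its methyl group, and the product is drawn with a double bond from sulfur to oxygen. C2-C5 is drawn triple on the left and double on the right. The atoms named in the bonds that form and break are C2, C5, S9, O4 and H4. The drawing gives the two ends of these changes and leaves their course along the path open.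

Unless the sentence names something else, read every energy as electronic energy at B3LYP-D3(BJ)/def2-SVP in the gas phase and every barrier as measured from the complex of the two partners. The bond orders are of Wiberg's kind, in the IAO basis.

The atoms to watch along the path are H4 and S9. For these two, 3% into the stretch of the path in which the bonds change, the electronic energy at B3LYP-D3(BJ)/def2-SVP in the gas phase stands at 8.8 kcal/mol above the complex of the two partners; C2-H4 is 1.95 Å long (bond order 0.06), C5-S9 is 2.85 Å long (0.07), O4-H4 is 0.99 Å long (0.80).

Where on the path does the transition state lie? 52% of the stretch of the path in which the bonds change lies before the transition state. How high does it stand? In the calculation the climb comes out as a 16.8 kcal/mol barrier in electronic energy above the complex of the two partners at B3LYP-D3(BJ)/def2-SVP in the gas phase. Beside it stands a 19.0 kcal/mol barrier in electronic energy above the complex of the two partners at ωB97M-V/def2-TZVP//B3LYP-D3(BJ)/def2-SVP in the gas phase.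

How far have the bonds come at the saddle point? The three forming and breaking bonds have made 38% of their change in bond order at the transition state, on average: by that measure (under 40% early, over 60% late) it is early; where it lies on the way, in per cent of the stretch, is another measure. Do O4-H4 and C2-H4 change together or one after the other? Along the path O4-H4 and C2-H4 change together, and at the transition state, O4-H4 and C2-H4 are about equally far along. Along the path the bonds change in one stage. Bond by bond, C2-H4 has made half of its change by 56% of the stretch of the path in which the bonds change, C5-S9 has made half of its change by 53% of that stretch, and O4-H4 has made half of its change by 55% of that stretch.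

Return now to H4 and S9: 74% into the stretch of the path in which the bonds change, the electronic energy at B3LYP-D3(BJ)/def2-SVP in the gas phase stands at 0.6 kcal/mol above the complex of the two partners; C2-H4 is 1.11 Å long (bond order 0.80), C5-S9 is 2.11 Å long (0.71), O4-H4 is 1.69 Å long (0.11). At 74% of that stretch the path is not yet at its end: the energy there lies 18.0 kcal/mol above the minimum at the product end of the path. The calculation gives a -17.4 kcal/mol reaction energy in electronic energy between the minima at the two ends of the path at B3LYP-D3(BJ)/def2-SVP in the gas phase. The def2-SVP basis is too small for the bonds of oxidised sulfur. This step's reaction energy is better taken from ωB97M-V/def2-TZVP, which on the same geometries gives -25.5 kcal/mol.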